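`CS[C:6](=[S:5])[O:4][CH2:3][CH2:2]C(F)(F)C(F)(F)F`

The bonds to watch are H2-S5, H2-C2 and C3-O4 in `CS[C:6](=[S:5])[O:4][CH2:3][CH2:2]C(F)(F)C(F)(F)F>>CS[C:6]([SH:5])=[O:4].FC(F)(F)C(F)(F)[CH:2]=[CH2:3]`. The step drawn here, read from left to right, is a Chugaev elimination.

The reactant is a xanthate ester, one molecule that has to come apart into two. Its central carbon, C6, carries three groups: a methylthio group, the sulfur S5 by a double bond, and the oxygen O4 by a single bond. O4 in turn links C6 to a two-carbon chain. C3 is the methylene bonded to O4, and C2 is the methylene next to it. C2 bears H2, a second hydrogen and a pentafluoroethyl group, which is joined through its difluoromethylene carbon and ends in a trifluoromethyl group.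

The hydrogen that moves starts on C2, and the sulfur that receives it is S5. At the saddle point the reacting atoms H2, S5, C6, O4, C3 and C2 form a ring of six atoms.

In the step, H2-C2 breaks and H2-S5 forms, which leaves S5 as a thiol sulfur bearing the former H2. C6-S5 drops to a single bond. C3-O4 breaks, and O4-C6 rises to a double bond, so C6 now bears a carbonyl oxygen, the thiol sulfur and the untouched methylthio group. C2-C3 rises to a double bond, and the chain leaves as an alkene with a methylene end at C3 and the pentafluoroethyl group still on C2.

Counted from the reactant at its lowest located minimum: electronic energies, gas phase, geometries from B3LYP-D3(BJ)/def2-SVP throughout. From M06-2X/def2-TZVP to ωB97M-V/def2-TZVP this step's barrier goes from 46.5 kcal/mol to 44.6 kcal/mol: by -1.9 kcal/mol. In its class, 94 steps computed alike, the same change comes to -1.6 kcal/mol in the median and to between -2.0 kcal/mol and -1.1 kcal/mol in eight of ten: this step lies inside that span. What to allow for on a next step of this class computed alike: 0.5 kcal/mol around the barrier at M06-2X/def2-TZVP with the class's median added, as in eight of ten or more of these steps. For this step too the sum came within the allowance: 44.9 kcal/mol, 0.3 kcal/mol from its barrier at ωB97M-V/def2-TZVP; taken as it is, the barrier at M06-2X/def2-TZVP misses that at ωB97M-V/def2-TZVP by 1.9 kcal/mol; this step is itself among the 94 steps counted.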